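I start with the drawing. The reaction is `Br[c:5]1[n:7][n:11][cH:4][n:2][n:10]1.C[C:9]#[CH:6]>>C[C:9]1=[CH:6][C@H:4]2[N:11]=[N:7][C@:5]1(Br)[N:10]=[N:2]2`. The ring `Br[c:5]1[n:7][n:11][cH:4][n:2][n:10]1` has six atoms, four of them nitrogen. Bromine sits on C5 and hydrogen on C4. The alkyne `[CH:6]#[C:9]C` carries its methyl group on C9 and a hydrogen on C6.

I fix the new bonds now. Two bonds form, C5-C9 and C4-C6. In the drawn product, N10-N2 and N7-N11 rise to double bonds. C5-N10, C5-N7, N2-C4 and N11-C4 drop to single bonds. C9-C6 ends as a double bond.

The other member starts from `CC(C)C[c:5]1[n:7][n:11][cH:4][n:2][n:10]1`. An isobutyl group stands on C5 in place of the bromine. The one change therefore sits directly on an atom that gains a bond. That atom meets C9, the alkyne end with the methyl group.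

What should the change do? The forecaster reasoned that the ring would act as the electron-poor diene. It thought the barrier would depend mainly on the ring's empty orbital. Bromine should pull electron density out of the ring and lower that orbital. The isobutyl group should raise that orbital. The forecaster expected the group to meet the methyl group at the forming bond as well. Both effects should favour the bromo member. The forecaster guessed a definite size for the gap.

I need the setting now. The setting, unless another is named: electronic energy, ωB97M-V/def2-TZVP//B3LYP-D3(BJ)/def2-SVP, the gas phase, with a barrier measured from the separated molecules. The blind forecast that the bromo member would have the lower barrier holds: the barrier in electronic energy above the separated molecules at ωB97M-V/def2-TZVP//B3LYP-D3(BJ)/def2-SVP in the gas phase for the isobutyl member, 19.7 kcal/mol, is higher than that for the bromo member, 18.0 kcal/mol. Now the size of the gap: the blind forecast of 2.5 kcal/mol for the gap by which the bromo member would lie below the other, both barriers taken in electronic energy above the separated molecules at ωB97M-V/def2-TZVP//B3LYP-D3(BJ)/def2-SVP in the gas phase, came out 0.8 kcal/mol too large, which counts as a hit.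

I write the difference down from one member to the other: the barrier in electronic energy above the separated molecules at ωB97M-V/def2-TZVP//B3LYP-D3(BJ)/def2-SVP in the gas phase of the isobutyl member lies 1.7 kcal/mol above that of the bromo member.

Now I go to the transition states. The charges are IAO charges and the bond orders are of Wiberg's kind, in the IAO basis, at B3LYP-D3(BJ)/def2-SVP. I place both on the path: the transition state is early in both members.

C5 carries the change. The bond to ask about is C5-C9, with C4-C6 beside it. At the transition state of the bromo member, C5-C9 is less advanced than C4-C6. I set the two members side by side. The two members are about the same in the share of its change in bond order that C5-C9 has made, the share of its change in bond order that C4-C6 has made, the charge on C4 and the charge on C6, all at the transition state.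

That leaves the charges on the two atoms of the bond at the changed carbon. I take the atom with the group: the charge on C5 at the transition state of the isobutyl member, 0.18 e, is more positive than that at the transition state of the bromo member, 0.08 e. I cross to the alkyne end: the charge on C9 at the transition state of the isobutyl member, 0.02 e, is more negative than that at the transition state of the bromo member, 0.05 e.

Where does the step end? The reaction energy in electronic energy between the separate, relaxed molecules of the two sides at ωB97M-V/def2-TZVP//B3LYP-D3(BJ)/def2-SVP in the gas phase for the isobutyl member, -36.9 kcal/mol, is higher than that for the bromo member, -40.1 kcal/mol.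

One comparison remains. The barrier in electronic energy above the separated molecules at B3LYP-D3(BJ)/def2-SVP in the gas phase for the isobutyl member, 15.0 kcal/mol, is higher than that for the bromo member, 13.3 kcal/mol.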